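In `CC(N)[C:6](=[O:8])[CH:2](C)[NH2:5]>>CC(N)[C:6]1([NH2:5])[O:8][CH:2]1C`, the carbonyl carbon C6 stands between two carbons that each bear an amino group, a methyl group and a hydrogen, and of these C2 is the one labelled, with its amino nitrogen N5. A class here gathers steps in which the same bonds change; in this step a carbon-nitrogen bond forms, a carbon-oxygen bond forms, a carbon-nitrogen bond breaks and a carbon-oxygen double bond becomes a single bond; its fellow members are steps that start from one molecule, from two public data sets, recomputed here. Membership goes by the changing bonds and by which of them share an atom, not by what else the molecule bears; the largest member has 9 non-hydrogen atoms. The reactant is an open-chain amino ketone with two amino groups, and the product is an isomer of it, made of the same atoms. Four atoms react: N5, C2, C6 and O8. C2-N5 breaks and C6-N5 forms, which moves the amino group from C2 onto the carbonyl carbon. In the same step C2-O8 forms and C6-O8 drops to a single bond. At the saddle point the reacting atoms form a ring of four atoms. New in the product is a three-membered ring, an epoxide, of C2, C6 and O8. C6 now bears O8, the amino group of N5 and the other aminated carbon; C2 bears O8 in place of N5, beside its methyl group and hydrogen. Both barriers are electronic energies in the gas phase, counted from the minimum at the reactant end of the path, on geometries from B3LYP-D3(BJ)/def2-SVP. This step's barrier reads 70.9 kcal/mol at M06-2X/def2-TZVP and 68.9 kcal/mol at ωB97M-V/def2-TZVP, a move by -2.0 kcal/mol. Its class, 109 steps computed alike, has a median of -0.6 kcal/mol for that change, with eight of ten from -2.4 kcal/mol to +0.5 kcal/mol: this step lies inside that span. The class moves by -0.6 kcal/mol in the median, by less than its allowance; on a single step the median may help or not; for a next step of this class computed alike, add the class's median to its barrier at M06-2X/def2-TZVP and allow 1.8 kcal/mol either way for the barrier at ωB97M-V/def2-TZVP: eight of ten or more of the counted steps lay inside. Left as it stands, this step's 70.9 kcal/mol at M06-2X/def2-TZVP lies 2.0 kcal/mol from its barrier at ωB97M-V/def2-TZVP; once the median is added the distance is 1.4 kcal/mol (the sum: 70.3 kcal/mol): within the allowance. This step belongs to the 109 steps counted.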